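`O=[C:6]=[CH:9]Cl.FC(F)(F)[CH:7]=[O:4]>>O=[C:6]1[C@H:9](Cl)[C@H:7](C(F)(F)F)[O:4]1`

`O=[C:6]=[CH:9]Cl.C[CH:7]=[O:4]>>C[C@@H:7]1[C@H:9](Cl)[C:6](=O)[O:4]1`

The two reactions shown share their class: either one, taken from left to right as drawn, is a [2+2] cycloaddition of a ketene with a carbonyl compound to a beta-lactone.

One group separates the two reactions: the trifluoromethyl member has a trifluoromethyl group where the methyl member has a methyl group. On the left-hand side of each stands the same ketene, with C6 doubly bonded to its oxygen and to C9, and with chlorine and hydrogen on C9. Beside it stands an aldehyde, whose carbonyl carbon C7 is doubly bonded to O4 and carries a hydrogen and the varied group. The right-hand side of each reaction is a single molecule, a beta-lactone with a four-membered ring. Its ring atoms are C6, C9, C7 and O4. Two bonds are new on that side in both members: C9-C7 forms and C6-O4 forms. No connection between two atoms is gone. C9-C6 drops to a single bond, and C7-O4 drops to a single bond. The varied group stands on C7, one of the atoms whose bonds change, on both sides of each reaction. On the left-hand side C7 is the carbonyl carbon of the aldehyde, and on the right-hand side it is the ring carbon between C9 and O4.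

The level B3LYP-D3(BJ)/def2-SVP and electronic energy are common to the four reaction energies; for both members the reaction energy is taken between the separate, relaxed molecules of the two sides, right-hand side less left-hand side; reactants and products keep their gas-phase structures, and the solvent model is applied to these in a single-point calculation; lower means more negative or less positive, and a lower member is named only where the two differ by more than 1.0 kcal/mol. In the gas phase the reaction energy of the trifluoromethyl member is -40.6 kcal/mol and that of the methyl member -37.9 kcal/mol, so that the trifluoromethyl member lies 2.7 kcal/mol lower. In a conductor-like polarizable continuum model of acetonitrile the trifluoromethyl member shows a reaction energy of -41.8 kcal/mol, the methyl member one of -38.2 kcal/mol: the trifluoromethyl member is lower in reaction energy by 3.6 kcal/mol. Subtracting the trifluoromethyl member's reaction energy from the methyl member's gives the energy of a formal exchange: the methyl member's reaction forwards, the trifluoromethyl member's backwards. As the medium changes, the trifluoromethyl member's reaction energy shifts by -1.2 kcal/mol, the methyl member's by -0.3 kcal/mol; with its sign, the difference is +2.7 kcal/mol before and +3.6 kcal/mol after the change, 0.9 kcal/mol apart. Within the class (461 counted pairs from 357 reactions), the median sizes are 0.5 kcal/mol for the shift of a reaction energy and 0.3 kcal/mol for the change of a difference; in eight pairs out of ten the change stays at 0.8 kcal/mol or less; of 393 pairs with a lower member in the gas phase, that member is still the lower in the conductor-like model of acetonitrile in 383, the other one in none, and the call is too close in 10; this pair was itself counted. Given a further pair from this class, the difference in the gas phase serves as the estimate in the conductor-like model of acetonitrile, to within 0.8 kcal/mol eight times out of ten; of the 393 ranked pairs the ranking survives in 383; single reaction energies are shifted more, but less than twice as much: 0.5 kcal/mol against 0.3 kcal/mol in the median; whether the continuum model is right in itself, these counts do not say. This pair: a change of 0.9 kcal/mol in the difference, outside the 0.8 kcal/mol that covers eight pairs in ten; the trifluoromethyl member stays the lower member, in the gas phase and in the conductor-like model of acetonitrile.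

How often such an estimate holds was counted on some computed cases of the class; for further cases it may hold less often.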